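Let's read the drawing together, and keep your eye on the atoms that carry labels. Here is the step: `C1CC([C:4]#[N+:5][N-:8][C:3](C2CC2)=[O:6])C1>>C1CC([c:4]2[o:6][c:3](C3CC3)[n:8][n:5]2)C1`. Start on the left. C4 carries a cyclobutyl group and is triply bonded to N5, which has a formal plus charge. N5 is joined to N8, which has a formal minus charge. Next to N8 stands C3, which carries a cyclopropyl group and is double-bonded to O6. So you have an open chain of five atoms, C4, N5, N8, C3 and O6, with a small carbon ring at either side of it.

The step drawn here, read from left to right, is a ring closure of an N-acyl nitrile imine to a 1,3,4-oxadiazole.

Now the right side. You see a five-membered ring that holds two nitrogens, one oxygen and two carbons, and the cyclobutyl and cyclopropyl groups are still in place on it. Compare the two sides and you can name the changes. C4-O6 forms, and it joins the two ends of the chain. In the same step, C3-O6 drops to a single bond and N8-C3 rises to a double bond. C4-N5, triple on the left, becomes a bond of the ring.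

That is all the drawing tells you. A few things are still open, and we will take them in turn along the path. Energies are given in electronic energy at B3LYP-D3(BJ)/def2-SVP in the gas phase and a barrier is counted from the minimum at the reactant end of the path, unless something else is named. Also, the bond orders are of Wiberg's kind, in the IAO basis.

How far apart do C4 and O6 stand on the climb? Once 25% of the stretch of the path in which the bonds change lies behind, the electronic energy at B3LYP-D3(BJ)/def2-SVP in the gas phase has come to 6.2 kcal/mol above the minimum at the reactant end of the path; C4-O6 measures 2.36 Å (bond order 0.19).

Where does the transition state lie? 27% of the stretch of the path in which the bonds change lies before the transition state. Judged by how far the bond change has come at the transition state, 15% (under 40% early, over 60% late), the transition state is early; the per cent of the stretch says where it lies on the way, which is another measure.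

How high is the barrier at that saddle point? The calculation gives a barrier that comes to 6.2 kcal/mol in electronic energy above the minimum at the reactant end of the path at B3LYP-D3(BJ)/def2-SVP in the gas phase. Beside it stands a barrier that comes to 4.5 kcal/mol in electronic energy above the minimum at the reactant end of the path at ωB97M-V/def2-TZVP//B3LYP-D3(BJ)/def2-SVP in the gas phase. The path has a single stage.

Where on the stretch does the new bond between C4 and O6 reach its midpoint? C4-O6 is half changed at 63% of the stretch of the path in which the bonds change.

Now look once more at C4-O6, the bond we have been following from the start. Once 96% of the stretch of the path in which the bonds change lies behind, the electronic energy at B3LYP-D3(BJ)/def2-SVP in the gas phase has come to 19.7 kcal/mol below the minimum at the reactant end of the path; C4-O6 measures 1.48 Å (bond order 0.98). At 96% of that stretch the path is not yet at its end: the energy there lies 11.2 kcal/mol above the minimum at the product end of the path. The step as drawn has a reaction energy that comes to -30.9 kcal/mol in electronic energy between the minima at the two ends of the path at B3LYP-D3(BJ)/def2-SVP in the gas phase. This step's reaction energy is better taken from ωB97M-V/def2-TZVP, which on the same geometries gives -39.4 kcal/mol.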